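What does the step `C[S@@+:9]([CH2-:6])[CH2:1]/[CH:7]=[CH:2]/C1CC1>>C[S:9][CH2:6][C@@H:2](C1CC1)[CH:7]=[CH2:1]` do to its bonds, and what barrier does it carry?

C2-C6 has to be made and C1-S9 has to be broken. The step drawn here, read from left to right, is a [2,3]-sigmatropic rearrangement of an allylic sulfonium or ammonium ylide.

The reactant `[CH2-:6][S@+:9](C)[CH2:1]/[CH:7]=[CH:2]/C1CC1` is a neutral molecule with two formal charges, a positive one on S9 and a negative one on C6. S9 carries three carbon groups as drawn: a methyl group, the methylene carbon C6 and the allylic methylene carbon C1. These three groups make S9 a stereocentre in the drawing. The allyl unit runs from C1 through C7 to C2, and its double bond, between C7 and C2, is drawn trans. C7 and C2 each bear one hydrogen. C2 also bears a cyclopropyl group, a three-membered ring that is intact on both sides of the reaction as drawn. C6 bears two hydrogens and its one bond to a heavy atom goes to S9.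

C2 and C6 are the two carbons to be joined, and they stand at opposite ends of the chain C2, C7, C1, S9, C6. At the saddle point these reacting atoms form a ring of five atoms. C1-S9 breaks, C2-C6 forms, C7-C1 rises to a double bond and C2-C7 drops to a single bond.

The product `[CH2:1]=[CH:7][C@@H:2]([CH2:6][S:9]C)C1CC1` is an uncharged thioether: S9 now bears the methyl group and C6, C2 is a new stereocentre bearing hydrogen, the cyclopropyl group, C6 and C7, and C7 and C1 make up a terminal vinyl group.

Electronic energies in the gas phase, barriers from the reactant at its lowest located minimum; both levels on geometries from B3LYP-D3(BJ)/def2-SVP. From B3LYP-D3(BJ)/def2-SVP to ωB97M-V/def2-TZVP this step's barrier goes from 1.0 kcal/mol to 5.7 kcal/mol: by +4.7 kcal/mol. For that change the class's median is +6.3 kcal/mol over 31 steps computed alike; eight of ten lie between +4.0 kcal/mol and +8.8 kcal/mol; this step lies inside that span. For a next step of this class computed alike: add the class's median to the barrier at B3LYP-D3(BJ)/def2-SVP and allow for 2.5 kcal/mol: in eight of ten or more of these steps the sum lay that near the barrier at ωB97M-V/def2-TZVP. For this step too the sum came within the allowance: 7.3 kcal/mol, 1.6 kcal/mol from its barrier at ωB97M-V/def2-TZVP; with nothing added the two barriers lie 4.7 kcal/mol apart; this step is one of the 31 steps counted.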